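`c1n[cH:2][n:3][n:4][cH:8]1.CC(C)(c1ncco1)[C:9]#[CH:7]`

You need two new bonds, C8-C7 and C2-C9, and you must break two, C8-N4 and N3-C2, and this reaction carries all four: `c1n[cH:2][n:3][n:4][cH:8]1.CC(C)(c1ncco1)[C:9]#[CH:7]>>CC(C)(c1ncco1)[c:9]1[cH:2]nc[cH:8][cH:7]1.[N:4]#[N:3]`.

As drawn, from left to right, this step is a Diels-Alder reaction of a triazine or pyridazine with an alkyne in which dinitrogen leaves in the same kinetic step. From the saddle point the path followed at this level leads down to the aromatic ring and dinitrogen; at the bicyclic adduct's geometry, far below the saddle point, it crosses a nearly flat shelf, falling only a little, without stopping at a minimum: on this path cycloaddition and loss of dinitrogen are one step.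

What are you starting from? On the left stands `c1[cH:8][n:4][n:3][cH:2]n1`, a six-membered aromatic ring of three nitrogens and three carbons, and each of those carbons bears a hydrogen. N3 and N4 are neighbours in that ring. C2 is bonded to N3 and to the unlabelled nitrogen, while C8 is bonded to N4 and to the unlabelled carbon. Where do C2 and C8 stand relative to each other? They lie opposite each other across the ring.

Its partner is `[CH:7]#[C:9]C(C)(C)c1ncco1`, a terminal alkyne. C7 is the end carbon and bears one hydrogen. C9 bears a quaternary carbon, which carries two methyl groups and an oxazole ring, attached through the ring carbon between that ring's oxygen and nitrogen.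

What leaves? N3 and N4 go off as `[N:4]#[N:3]`, and N4-N3 is the triple bond of dinitrogen. What is new in `CC(C)([c:9]1[cH:7][cH:8]cn[cH:2]1)c1ncco1`? It has a six-membered pyridine ring, whose one nitrogen is the unlabelled atom, with C7-C9 as a ring bond. In that ring C2 stands beside the nitrogen and bears a hydrogen, C9 bears the quaternary carbon, and C7 and C8 each bear a hydrogen.

On geometries from B3LYP-D3(BJ)/def2-SVP throughout: electronic energies in the gas phase, with barriers from the separated molecules. +4.0 kcal/mol: by so much this step's barrier moves from B3LYP-D3(BJ)/def2-SVP, 17.6 kcal/mol, to ωB97M-V/def2-TZVP, 21.6 kcal/mol. In its class the 296 steps computed alike have a median move of +4.1 kcal/mol; between +3.0 kcal/mol and +6.4 kcal/mol fall eight of ten moves: this step lies inside that span. For a next step computed alike expect the barrier at ωB97M-V/def2-TZVP within 2.3 kcal/mol of its barrier at B3LYP-D3(BJ)/def2-SVP plus the class's median: in the class itself that held for eight of ten or more of the steps. Taken as it is, this step's barrier at B3LYP-D3(BJ)/def2-SVP misses the one at ωB97M-V/def2-TZVP by 4.0 kcal/mol; the sum with the median, 21.7 kcal/mol, is 0.1 kcal/mol off, within the allowance. This step is one of the 296 steps counted.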